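The bonds to be made and broken in `C[S@@+:5]([CH2:6][CH:3]=[CH2:1])[CH-:4]C=O>>C[S:5][C@@H:4](C=O)[CH2:1][CH:3]=[CH2:6]` are C1-C4, which forms, and C6-S5, which breaks. The step drawn here, read from left to right, is a [2,3]-sigmatropic rearrangement of an allylic sulfonium or ammonium ylide. The reactant is overall neutral and has two neighbouring formal charges: S5 bears the positive charge and C4 the negative one. S5 carries three carbon substituents: a methyl group, the methylene carbon C6 of the allyl chain, and C4. C4 bears one hydrogen and a formyl group. The allyl chain runs from C6 through C3 to the terminal methylene carbon C1, and its double bond joins C3 and C1. In the neutral sulfide product, C1-C3 drops to a single bond and C3-C6 rises to a double bond, making C6 the new terminal methylene carbon. C4, now a stereocentre, bears S5, hydrogen, the formyl group and C1. B3LYP-D3(BJ)/def2-SVP, gas phase, for energies, geometries and harmonic frequencies alike; in this class one molecule passes through the saddle point, and both barriers count from the reactant at its lowest located minimum. A barrier with zero-point energy is the electronic barrier plus the change in the energy that vibrations retain at absolute zero. On this step a correction of -1.2 kcal/mol links the electronic barrier, 12.0 kcal/mol, to the barrier with zero-point energy, 10.8 kcal/mol. 67 steps of the class are counted: their median correction is -0.9 kcal/mol, and four of five run from -1.5 kcal/mol to -0.6 kcal/mol; this step's correction lies inside that range. For a further step of the class: its electronic barrier less 0.9 kcal/mol, margin 0.6 kcal/mol: enough in at least four of five counted steps. For this step the median correction gives 11.1 kcal/mol, the computed barrier 10.8 kcal/mol: a gap of 0.3 kcal/mol, inside the margin.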